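I start with what sits where in `C[C:4](=[O:7])[N:2](C)[SiH2:5]C(F)(F)F>>C/[C:4]([O:7][SiH2:5]C(F)(F)F)=[N:2]\C`. N2 and O7 are both attached to C4. C4 also carries a methyl group, and N2 carries a second methyl group. Si5 carries two hydrogens and a trifluoromethyl group, and on the left it is bonded to N2. On the right it is bonded to O7. I fix the changes now. Si5-O7 forms and Si5-N2 breaks. N2-C4 rises to a double bond and C4-O7 drops to a single bond.

As drawn, from left to right, this step is a 1,3-shift of a silyl group from nitrogen to oxygen.

What should this cost? From the structures one would expect a cyclic transition state with a five-coordinate silicon. The forecaster reasoned that silicon would tolerate that geometry and that the shift would stay cheap for that reason. Bending the amide framework should still cost something. The trifluoromethyl group should make silicon more electrophilic and should pull the barrier down. It should also sharpen silicon's preference for oxygen over nitrogen, so the product should lie below the reactant. The conjugation of the reactant should be stronger than that of the product, which would limit the energy released. The forecaster expected a barrier to climb and a product lying below the reactant.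

I need a convention before I take any number. Unless something else is named, an energy here is an electronic energy at ωB97M-V/def2-TZVP on geometries from B3LYP-D3(BJ)/def2-SVP in the gas phase, and a barrier is counted from the reactant at its lowest located minimum.

Now the height of the saddle point. The calculation finds a barrier in electronic energy above the reactant at its lowest located minimum at ωB97M-V/def2-TZVP//B3LYP-D3(BJ)/def2-SVP in the gas phase that comes to 6.7 kcal/mol. The blind forecast of 22.0 kcal/mol for the barrier in electronic energy above the reactant at its lowest located minimum at ωB97M-V/def2-TZVP//B3LYP-D3(BJ)/def2-SVP in the gas phase was 15.3 kcal/mol too high.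

I keep this saddle point and change the kind of energy, one term at a time. Next on my way comes a barrier in electronic energy with zero-point energy above the reactant at its lowest located minimum at ωB97M-V/def2-TZVP//B3LYP-D3(BJ)/def2-SVP in the gas phase that comes to 6.4 kcal/mol. Then I reach a barrier in enthalpy above the reactant at its lowest located minimum at ωB97M-V/def2-TZVP//B3LYP-D3(BJ)/def2-SVP in the gas phase that comes to 5.9 kcal/mol.

The next quantity is the one that enters the rate constant of a step, the difference between the saddle point and the reactant with all thermal terms counted. Here I have a barrier in free energy (harmonic, 1 atm) above the reactant at its lowest located minimum at ωB97M-V/def2-TZVP//B3LYP-D3(BJ)/def2-SVP in the gas phase that comes to 7.3 kcal/mol. The low modes come next, and with them I write down a barrier in free energy (low modes after Grimme, 1 atm) above the reactant at its lowest located minimum at ωB97M-V/def2-TZVP//B3LYP-D3(BJ)/def2-SVP in the gas phase that comes to 7.0 kcal/mol. I change the standard state now, and I arrive at a barrier in free energy (low modes after Grimme, 1 M) above the reactant at its lowest located minimum at ωB97M-V/def2-TZVP//B3LYP-D3(BJ)/def2-SVP in the gas phase that comes to 7.0 kcal/mol.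

Now I hold the geometries fixed and change the level. On the geometries optimised at B3LYP-D3(BJ)/def2-SVP, the saddle point's and those of the minima on both sides, the barrier in electronic energy above the reactant at its lowest located minimum in the gas phase comes to 9.1 kcal/mol at B3LYP-D3(BJ)/def2-SVP, 7.3 kcal/mol at B3LYP/6-31G(d), 9.9 kcal/mol at ωB97X-D/6-311+G(d,p), 7.9 kcal/mol at ωB97X-D/def2-TZVP and 6.7 kcal/mol at ωB97M-V/def2-TZVP. I take one shift from these. Set against B3LYP-D3(BJ)/def2-SVP, B3LYP/6-31G(d)//B3LYP-D3(BJ)/def2-SVP lowers the barrier, counted from the reactant at its lowest located minimum, by 1.8 kcal/mol, both in electronic energy in the gas phase.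

Solvent comes last. Going from the gas phase to the SMD (solvation model based on density) continuum model of acetonitrile at B3LYP-D3(BJ)/def2-SVP, in electronic energy, moves the barrier, counted from the reactant at its lowest located minimum, by 0.5 kcal/mol, which counts as about the same.

Where does the step lead? The path has a reaction energy in electronic energy between the minima at the two ends of the path at ωB97M-V/def2-TZVP//B3LYP-D3(BJ)/def2-SVP in the gas phase that comes to 4.8 kcal/mol. The blind forecast of -4.0 kcal/mol for the reaction energy in electronic energy between the separate, relaxed molecules of the two sides at ωB97M-V/def2-TZVP//B3LYP-D3(BJ)/def2-SVP in the gas phase was 8.3 kcal/mol too low.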